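`C[C:8]#[N+:7][N-:4][C:6](c1ccc(Cl)cc1)=[C:10](C)[CH3:1]`

How far has H1 got on its way from C1 to C8 when this step reaches its saddle point? Start from the drawing: `C[C:8]#[N+:7][N-:4][C:6](c1ccc(Cl)cc1)=[C:10](C)[CH3:1]>>C/[CH:8]=[N:7]/[N:4]=[C:6](/c1ccc(Cl)cc1)[C:10](C)=[CH2:1]`. As drawn, from left to right, this step is a [1,6] shift of hydrogen from a methyl group, cis to the dipole on the far carbon of the vinyl group, to the nitrile carbon of an N-vinyl nitrile imine, giving an azine. This shift is one of two rival steps of this nitrile imine, and this calculation does not show it to beat the other, ring closure to a 4H-pyrazole.

Now read the left-hand side with me. The chain runs C8, N7, N4, C6, C10, with a formal plus on N7 and a formal minus on N4. What sits on it? C8 carries a methyl group, C6 a phenyl ring bearing chlorine, and C10 a methyl group beside C1, the methyl carbon that holds H1. Which bonds have to change? H1-C8 forms and H1-C1 breaks. Along the chain, C1-C10 rises to a double bond, C10-C6 drops to a single bond, C6-N4 rises to a double bond, and N7-C8 drops from a triple to a double bond. You should keep two questions open: how far has each bond to H1 come, and does either one stand further along than the other?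

Go to the saddle point, which has a single imaginary frequency of 1229i cm-1. For scale, the path has H1-C1 at 1.11 Å at the reactant end of the path and H1-C8 at 1.11 Å at the product end of the path. The optimised structure in between has H1-C8 at 1.41 Å and H1-C1 at 1.32 Å at the transition state. By bond order is meant the Wiberg bond order in the IAO basis, by charge the IAO charge, at B3LYP-D3(BJ)/def2-SVP. So how far has each bond come? H1-C8 has made 43% of its change in bond order at the transition state, and H1-C1 has made 45% of its change in bond order. H1-C1 and H1-C8 are about equally far along at the transition state. And the chain around them? Here you find a C1-C10 bond order of 1.28 at the transition state, a C10-C6 bond order of 1.41 and a C6-N4 bond order of 1.28. What charge does H1 carry on its way? The calculation finds 0.13 e on H1 at the reactant end of the path and 0.12 e on H1 at the transition state. Where does this leave the saddle point between the two ends? This is a central transition state, and along the path the bonds change in one stage.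

How high is the climb, and where does the step end? Energies are given in electronic energy at ωB97X-D/def2-TZVP//B3LYP-D3(BJ)/def2-SVP in the gas phase and a barrier is counted from the minimum at the reactant end of the path, unless something else is named. The calculation gives a 20.9 kcal/mol barrier in electronic energy above the minimum at the reactant end of the path at ωB97X-D/def2-TZVP//B3LYP-D3(BJ)/def2-SVP in the gas phase. Past the saddle point comes a reaction energy that comes to -28.2 kcal/mol in electronic energy between the minima at the two ends of the path at ωB97X-D/def2-TZVP//B3LYP-D3(BJ)/def2-SVP in the gas phase.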